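The diene `C[C:9]([CH:2]=[CH2:5])=[CH2:7]` carries a methyl group on C9, an inner carbon that stands next to the methylene end C7. The other methylene end, C5, is joined to C2, which bears only hydrogen. In the partner `C[CH:6]=[S:4]`, C6 carries a methyl group and one hydrogen, while S4 bears no group at all. Drawn whole, the step is `C[C:9]([CH:2]=[CH2:5])=[CH2:7].C[CH:6]=[S:4]>>C[C:9]1=[CH:2][CH2:5][C@@H:6](C)[S:4][CH2:7]1`.

The step drawn here, read from left to right, is a hetero-Diels-Alder reaction of a diene with a thiocarbonyl compound.

Which end of the diene meets which end of the partner? The drawing settles that: C5-C6 forms and C7-S4 forms, so a six-membered ring closes, with sulfur and five carbons in it. In the same step C6-S4 drops to a single bond, as do C5-C2 and C9-C7, and C2-C9 rises to a double bond.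

Where was the geometry found? The saddle point, an exo one whose reacting atoms form a ring of six atoms, and the minima on both sides were optimised at B3LYP-D3(BJ)/def2-SVP. Every other level here is a single point on those geometries. That leaves two open questions: how high is the barrier, and how far does its number differ from level to level?

What follows is electronic energy at B3LYP-D3(BJ)/def2-SVP in the gas phase wherever nothing else is named, with each barrier counted from the separated molecules. On the optimised structures, the calculation finds a 5.4 kcal/mol barrier in electronic energy above the separated molecules at B3LYP-D3(BJ)/def2-SVP in the gas phase. A single point on the same structures gives a 9.3 kcal/mol barrier in electronic energy above the separated molecules at M06-2X/6-311+G(d,p)//B3LYP-D3(BJ)/def2-SVP in the gas phase. The other single point comes to an 11.9 kcal/mol barrier in electronic energy above the separated molecules at ωB97X-D/6-311+G(d,p)//B3LYP-D3(BJ)/def2-SVP in the gas phase.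

What does the whole step amount to, from one side of the arrow to the other? The level of the geometry has a reaction energy of -41.7 kcal/mol in electronic energy between the separate, relaxed molecules of the two sides at B3LYP-D3(BJ)/def2-SVP in the gas phase. The first single point yields a reaction energy of -43.2 kcal/mol in electronic energy between the separate, relaxed molecules of the two sides at M06-2X/6-311+G(d,p)//B3LYP-D3(BJ)/def2-SVP in the gas phase. The second yields a reaction energy of -43.0 kcal/mol in electronic energy between the separate, relaxed molecules of the two sides at ωB97X-D/6-311+G(d,p)//B3LYP-D3(BJ)/def2-SVP in the gas phase.

How far, then, does each single-point barrier stand from the barrier at the level of the geometry? Taking the levels in the same order, set against B3LYP-D3(BJ)/def2-SVP, M06-2X/6-311+G(d,p)//B3LYP-D3(BJ)/def2-SVP raises the barrier, counted from the separated molecules, by 3.9 kcal/mol, both in electronic energy in the gas phase. For the remaining level, set against B3LYP-D3(BJ)/def2-SVP, ωB97X-D/6-311+G(d,p)//B3LYP-D3(BJ)/def2-SVP raises the barrier, counted from the separated molecules, by 6.5 kcal/mol, both in electronic energy in the gas phase.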